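Which groups sit at the reacting atoms in `N#C[C:1](=[CH2:7])[CH-:6][N+:2]#[C:9]C(F)F>>N#C[C:1]1=[CH:6][N:2]=[C:9](C(F)F)[CH2:7]1`? C9 lies at one end of the open chain: it carries a difluoromethyl group and is triply bonded to N2, which bears the formal positive charge. C7 lies at the other end: it is a terminal methylene, doubly bonded to C1. C1 carries the cyano group. C6 carries one hydrogen and the formal negative charge, and it links C1 to N2.

The step drawn here, read from left to right, is a 1,5-electrocyclisation of a C-vinyl nitrile ylide.

Which bonds change as drawn? C9-C7 forms and joins the two ends of the chain. C1-C7 drops to a single bond. C6-C1 rises to a double bond. C9-N2 is a triple bond on the left and a double bond on the right.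

What is new in `N#C[C:1]1=[CH:6][N:2]=[C:9](C(F)F)[CH2:7]1`? It has a five-membered ring and is neutral, with neither formal charge left. C7 is now a ring methylene between C1 and C9, and C9 bears the difluoromethyl group, N2 and C7.

On geometries from B3LYP-D3(BJ)/def2-SVP throughout: electronic energies in the gas phase, with barriers from the reactant at its lowest located minimum.

From B3LYP-D3(BJ)/def2-SVP to B3LYP-D3(BJ)/def2-TZVP this step's barrier goes from 12.5 kcal/mol to 13.0 kcal/mol: by +0.5 kcal/mol.

The moves of 145 steps computed alike in its class have the median -0.6 kcal/mol; the middle eight tenths reach from -1.0 kcal/mol to -0.4 kcal/mol: this step lies over the upper end of that span.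

For a next step computed alike, put the B3LYP-D3(BJ)/def2-TZVP barrier at the B3LYP-D3(BJ)/def2-SVP barrier plus the class's median, allowance 0.4 kcal/mol: in eight of ten cases or more a counted step stayed within the allowance.

Before anything is added, this step's two barriers stand 0.5 kcal/mol apart; once the median is added the distance is 1.1 kcal/mol (the sum: 11.9 kcal/mol): outside the allowance; here the barrier at B3LYP-D3(BJ)/def2-SVP taken as it is lies nearer than the sum.

The 145 steps counted include this step.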